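Begin at the reactant end of the path, before any bond has started to change. You have two separate molecules in front of you, and the step as drawn runs `Cl[C:2]#[N+:3][O-:7].C[CH:4]=[S:6]>>C[C@@H:4]1[O:7][N:3]=[C:2](Cl)[S:6]1`. As drawn, from left to right, this step is a 1,3-dipolar cycloaddition of a nitrile oxide to a thiocarbonyl group.

What do you see on the left? The nitrile oxide `[O-:7][N+:3]#[C:2]Cl` has the chain C2, N3, O7. C2 is triple-bonded to N3, and N3 is single-bonded to O7. N3 carries the formal plus charge and O7 the formal minus charge. Which group sits on that chain? A chlorine atom on C2, and O7 has no neighbour apart from N3.

Now take the other molecule, `C[CH:4]=[S:6]`. Its thiocarbonyl group is the double bond S6-C4. C4 bears a methyl group and a hydrogen atom, and S6 has no neighbour apart from C4.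

Which atoms have to meet? Read that off the right-hand side. The product `C[C@@H:4]1[O:7][N:3]=[C:2](Cl)[S:6]1` is a ring of five atoms, and you walk round it as C4, O7, N3, C2, S6 and back to C4. S6 is bonded to C2, and O7 is bonded to C4, so two new bonds appear: C2-S6 forms and O7-C4 forms.

And the old bonds? S6-C4 drops to a single bond. C2-N3 drops to a double bond. O7-N3 is drawn as a single bond on both sides of the arrow. Check the pairs for yourself: every atom pair bonded on the left is still bonded on the right, so no drawn bond breaks. The formal charges on N3 and O7 are gone from the drawing of the product.

Where have the groups ended up? The chlorine atom stays on C2, which now stands between N3 and S6 in the ring. The methyl group and the hydrogen atom stay on C4, which now stands between O7 and S6, and the product is drawn with a defined configuration at C4.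

Between the two ends of the path lies the saddle point, and there C2, N3, O7, C4 and S6, the reacting atoms, form a ring of five atoms.

Counted from the complex of the two partners, the energies are electronic, at B3LYP-D3(BJ)/def2-SVP in the gas phase; how far a bond has come is measured by the share made of its change in Wiberg bond order from end to end of the path. The step has a barrier of 3.4 kcal/mol and a reaction energy of -43.7 kcal/mol. The saddle point in numbers: C2-S6 2.55 Å (bond order 0.20) and O7-C4 2.43 Å (bond order 0.17). 18%: so far, on the mean, the two forming bonds have come at the saddle point; over 64 steps of the class, computed alike, the median is 23%, and the middle eight tenths run from 18% to 24%: this step lies at the lower edge of that span, within a point of its end. Up to a reaction energy of -35.4 kcal/mol, their median, these steps make up the more downhill half, with saddle points at a median of 20%; the other half at 24%: in this class the bonds have come less far at the saddle points of the more downhill steps; this step is of the more downhill half. The 154 classes computed alike, cut in three by their median reaction energies: in the most downhill third (-108.0 kcal/mol to -35.0 kcal/mol) the classes' saddle points lie at a median of 26%, in the middle third at 39%, in the third at the uphill end (-10.0 kcal/mol to +38.3 kcal/mol) at 51%; this step's class, at -35.4 kcal/mol, is of the first third; for related steps textbooks know this direction, the more downhill the earlier the saddle point, as the Hammond postulate. On a next step of this step's class allow for 5 points to either side of the class's median: eight of ten or more of its steps lie within that; less far the more downhill that next step is. With the geometries unchanged, a better level, ωB97M-V/def2-TZVP, gives this step a reaction energy of -53.3 kcal/mol. At ωB97M-V/def2-TZVP the median reaction energy for this step's class would be about -45 kcal/mol in place of -35.4 kcal/mol.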